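In `Br[C:5]#[N+:6][O-:7].O=C(Oc1ccccc1)[CH:3]=[CH2:4]>>O=C(Oc1ccccc1)[C@@H:3]1[O:7][N:6]=[C:5](Br)[CH2:4]1`, bromine sits on C5, which is bonded to N6, and N6 carries a positive formal charge while its neighbour O7 carries a negative one. On the other partner, C3 bears the phenyl ester group and C4 is a methylene end. In the product, C5-C4 and O7-C3 are new bonds, C5-N6 drops to a double bond, and C4-C3 drops to a single bond. The product holds a ring of five atoms: C3, O7, N6, C5 and C4, with bromine still on C5 and the ester group still on C3.

The step drawn here, read from left to right, is a 1,3-dipolar cycloaddition of a nitrile oxide to an alkene.

How high is the barrier of this step? Is it one number, and from which zero is it counted? Unless the sentence names something else, read every energy as electronic energy at ωB97M-V/def2-TZVP on geometries from B3LYP-D3(BJ)/def2-SVP in the gas phase and every barrier as measured from the separated molecules. The calculation gives the step a 6.5 kcal/mol barrier in electronic energy above the separated molecules at ωB97M-V/def2-TZVP//B3LYP-D3(BJ)/def2-SVP in the gas phase.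

What becomes of this number with zero-point energy? The same saddle point then has a 7.2 kcal/mol barrier in electronic energy with zero-point energy above the separated molecules at ωB97M-V/def2-TZVP//B3LYP-D3(BJ)/def2-SVP in the gas phase. The enthalpy of activation is the enthalpy of the transition state minus that of the starting point, which is the difference in electronic energy plus the zero-point and thermal corrections. Enthalpy brings a 6.4 kcal/mol barrier in enthalpy above the separated molecules at ωB97M-V/def2-TZVP//B3LYP-D3(BJ)/def2-SVP in the gas phase. The next kind of energy is free energy, and the step carries a 19.7 kcal/mol barrier in free energy (harmonic, 1 atm) above the separated molecules at ωB97M-V/def2-TZVP//B3LYP-D3(BJ)/def2-SVP in the gas phase. What does the treatment of the low modes do? That treatment brings a 19.9 kcal/mol barrier in free energy (low modes after Grimme, 1 atm) above the separated molecules at ωB97M-V/def2-TZVP//B3LYP-D3(BJ)/def2-SVP in the gas phase. The standard state remains. With the other standard state the step has an 18.0 kcal/mol barrier in free energy (low modes after Grimme, 1 M) above the separated molecules at ωB97M-V/def2-TZVP//B3LYP-D3(BJ)/def2-SVP in the gas phase, and the harmonic treatment gives a 17.8 kcal/mol barrier in free energy (harmonic, 1 M) above the separated molecules at ωB97M-V/def2-TZVP//B3LYP-D3(BJ)/def2-SVP in the gas phase.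

The two partners also form a complex, the minimum at the reactant end of the path, and this minimum is a starting point of its own. From it, the step has a 13.1 kcal/mol barrier in electronic energy above the complex of the two partners at ωB97M-V/def2-TZVP//B3LYP-D3(BJ)/def2-SVP in the gas phase. The free-energy count from the same minimum brings a 14.4 kcal/mol barrier in free energy (low modes after Grimme, 1 atm) above the complex of the two partners at ωB97M-V/def2-TZVP//B3LYP-D3(BJ)/def2-SVP in the gas phase. How far apart do the two starting points lie? Counted from the complex of the two partners the barrier in electronic energy at B3LYP-D3(BJ)/def2-SVP in the gas phase is 7.6 kcal/mol higher than counted from the separated molecules. The depth of the complex is no sharp number here: in a double-zeta basis close partners borrow each other's basis functions, and that lowers both the complex and the transition state by a few kcal/mol against the separated molecules.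

The step has a reaction energy of -39.2 kcal/mol in electronic energy between the minima at the two ends of the path at B3LYP-D3(BJ)/def2-SVP in the gas phase. The calculation reports a reaction energy of -48.4 kcal/mol in electronic energy between the minima at the two ends of the path at ωB97M-V/def2-TZVP//B3LYP-D3(BJ)/def2-SVP in the gas phase.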